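`CO/[CH:8]=[CH:3]/[CH:5]=[CH:4]/C.FC(F)(F)[CH:6]=[O:9]>>CO[C@@H:8]1[CH:3]=[CH:5][C@H:4](C)[C@@H:6](C(F)(F)F)[O:9]1`

`C/[CH:4]=[CH:5]/[CH:3]=[CH:8]/C#N.FC(F)(F)[CH:6]=[O:9]>>C[C@H:4]1[CH:5]=[CH:3][C@@H:8](C#N)[O:9][C@@H:6]1C(F)(F)F`

The two reactions drawn here belong to one class: read from left to right, each is a hetero-Diels-Alder reaction of a diene with a heterodienophile.

Both the methoxy member and the cyano member start from the same aldehyde, with C6 double-bonded to O9 and a trifluoromethyl group on C6. Both also use the same four-carbon diene backbone: C8, C3, C5 and C4 in a row, with double bonds between C8 and C3 and between C5 and C4, and a methyl group on C4. In both reactions, two new single bonds form, C4-C6 and C8-O9. No bond breaks outright; the double bonds shift instead. C3-C8 drops to a single bond, C4-C5 drops to a single bond, C6-O9 drops to a single bond, and C5-C3 rises to a double bond. The one group that differs is the substituent on C8: the methoxy member has a methoxy group there, attached through its oxygen, and the cyano member has a cyano group, attached through its carbon. C8 is itself a reacting atom, the end of the diene that takes on the new bond to O9. Each product is a six-membered ring of five carbons and one oxygen, with O9 between C6 and C8 and a double bond between C3 and C5.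

Gaps of 1.0 kcal/mol or less are left uncalled; the zero of both barriers is the separated molecules; the barriers are given in electronic energy, in the gas phase; the geometries come from B3LYP-D3(BJ)/def2-SVP for both levels. At B3LYP/def2-SVP the barrier is 13.5 kcal/mol for the methoxy member and 26.4 kcal/mol for the cyano member; the methoxy member's is the lower by 12.9 kcal/mol. The barriers at B3LYP-D3(BJ)/def2-SVP are 5.1 kcal/mol for the methoxy member and 17.9 kcal/mol for the cyano member; between the two lies a gap of 12.8 kcal/mol, the methoxy member being the lower. The methoxy member's barrier moves by -8.4 kcal/mol from B3LYP/def2-SVP to B3LYP-D3(BJ)/def2-SVP, the cyano member's by -8.5 kcal/mol; taken as the cyano member's barrier less the methoxy member's, the gap is +12.9 kcal/mol at B3LYP/def2-SVP and +12.8 kcal/mol at B3LYP-D3(BJ)/def2-SVP, a move of 0.1 kcal/mol. With 509 pairs of 516 reactions of this class counted, the median size of a barrier's move is 7.2 kcal/mol, that of a gap's move 0.3 kcal/mol; 0.8 kcal/mol or less is the move of eight gaps in ten; 349 of the pairs have a gap that is called at B3LYP/def2-SVP: at B3LYP-D3(BJ)/def2-SVP the order is kept in 322 of these, turned round in 2 and too close to call in 25; this pair is among those counted. With a further pair of the class in view, carry the gap over from B3LYP/def2-SVP to B3LYP-D3(BJ)/def2-SVP unchanged and allow 0.8 kcal/mol, which covers eight cases of ten; against a gap's 0.3 kcal/mol, a barrier's own median move is 7.2 kcal/mol: twice as much or more; these numbers leave aside how near either level comes to the truth. Worked on this pair: a move of 0.1 kcal/mol, within the allowance of 0.8 kcal/mol; the methoxy member has the lower barrier at B3LYP/def2-SVP and at B3LYP-D3(BJ)/def2-SVP alike: the order holds.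

How often such an estimate holds was counted on some computed cases of the class; for further cases it may hold less often.

Each member's transition state is the exo one; the endo paths are not compared here.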